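`O=[S:1]1(=O)[CH2:8][C:9](C(F)(F)F)=[CH:7][C@H:4]1c1ccccc1`

Start with what sits where in this five-membered ring. S1 carries two oxygens and is bonded to C8, a methylene carbon, and to C4, which bears the phenyl group. C9 bears the trifluoromethyl group and is double-bonded to C7. Here is the step as drawn: `O=[S:1]1(=O)[CH2:8][C:9](C(F)(F)F)=[CH:7][C@H:4]1c1ccccc1>>O=[S:1]=O.FC(F)(F)[C:9](=[CH2:8])/[CH:7]=[CH:4]/c1ccccc1`

What has to change? Two bonds break, C8-S1 and C4-S1. In the drawing, C8-C9 rises to a double bond, C7-C4 rises to a double bond, and C9-C7 drops to a single bond. The step drawn here, read from left to right, is a cheletropic loss of sulfur dioxide from a 3-sulfolene to a diene.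

The saddle point and the minima on both sides were optimised at B3LYP-D3(BJ)/def2-SVP, and every other level you meet today is a single point on those structures. Two questions are open. How high is the barrier of this step, and how far does that number differ from level to level?

For the energies, barriers are counted from the reactant at its lowest located minimum; unless something else is named they are given in electronic energy, in the gas phase, at B3LYP-D3(BJ)/def2-SVP. For the saddle point the calculation gives a 16.3 kcal/mol barrier in electronic energy above the reactant at its lowest located minimum at B3LYP-D3(BJ)/def2-SVP in the gas phase. Now take the other levels one at a time, those of the same functional name to begin with. You get a 16.7 kcal/mol barrier in electronic energy above the reactant at its lowest located minimum at B3LYP/6-31G(d)//B3LYP-D3(BJ)/def2-SVP in the gas phase. Next comes a 14.9 kcal/mol barrier in electronic energy above the reactant at its lowest located minimum at B3LYP/def2-SVP//B3LYP-D3(BJ)/def2-SVP in the gas phase. Then you meet a 20.0 kcal/mol barrier in electronic energy above the reactant at its lowest located minimum at B3LYP-D3(BJ)/def2-TZVP//B3LYP-D3(BJ)/def2-SVP in the gas phase. What about the second functional name? Its two levels start with a 23.7 kcal/mol barrier in electronic energy above the reactant at its lowest located minimum at PBE0-D3(BJ)/def2-SVP//B3LYP-D3(BJ)/def2-SVP in the gas phase. The other one gives a 27.4 kcal/mol barrier in electronic energy above the reactant at its lowest located minimum at PBE0-D3(BJ)/def2-TZVP//B3LYP-D3(BJ)/def2-SVP in the gas phase.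

Now the far end of the path: sulfur dioxide and the diene, set against the reactant. The geometry's own level gives a reaction energy of 4.7 kcal/mol in electronic energy between the separate, relaxed molecules of the two sides at B3LYP-D3(BJ)/def2-SVP in the gas phase. In the same order of levels, you then find a reaction energy of -1.4 kcal/mol in electronic energy between the separate, relaxed molecules of the two sides at B3LYP/6-31G(d)//B3LYP-D3(BJ)/def2-SVP in the gas phase. Next stands a reaction energy of -4.2 kcal/mol in electronic energy between the separate, relaxed molecules of the two sides at B3LYP/def2-SVP//B3LYP-D3(BJ)/def2-SVP in the gas phase. The calculation continues with a reaction energy of 8.9 kcal/mol in electronic energy between the separate, relaxed molecules of the two sides at B3LYP-D3(BJ)/def2-TZVP//B3LYP-D3(BJ)/def2-SVP in the gas phase. The second functional name brings a reaction energy of 15.9 kcal/mol in electronic energy between the separate, relaxed molecules of the two sides at PBE0-D3(BJ)/def2-SVP//B3LYP-D3(BJ)/def2-SVP in the gas phase. Its other level brings a reaction energy of 20.6 kcal/mol in electronic energy between the separate, relaxed molecules of the two sides at PBE0-D3(BJ)/def2-TZVP//B3LYP-D3(BJ)/def2-SVP in the gas phase.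

How far does each barrier lie from the geometry's own level? Go through the levels once again.

Set against B3LYP-D3(BJ)/def2-SVP, B3LYP/6-31G(d)//B3LYP-D3(BJ)/def2-SVP moves the barrier, counted from the reactant at its lowest located minimum, by 0.4 kcal/mol, which counts as about the same, both in electronic energy in the gas phase.

Now the dispersion term on its own: at B3LYP-D3(BJ)/def2-SVP, in electronic energy, the D3(BJ) dispersion term raises the barrier, counted from the reactant at its lowest located minimum, by 1.4 kcal/mol.

On to the next basis set: set against B3LYP-D3(BJ)/def2-SVP, B3LYP-D3(BJ)/def2-TZVP//B3LYP-D3(BJ)/def2-SVP raises the barrier, counted from the reactant at its lowest located minimum, by 3.7 kcal/mol, both in electronic energy in the gas phase.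

For the second functional name, begin with its first level: set against B3LYP-D3(BJ)/def2-SVP, PBE0-D3(BJ)/def2-SVP//B3LYP-D3(BJ)/def2-SVP raises the barrier, counted from the reactant at its lowest located minimum, by 7.3 kcal/mol, both in electronic energy in the gas phase.

Its other level closes the round: set against B3LYP-D3(BJ)/def2-SVP, PBE0-D3(BJ)/def2-TZVP//B3LYP-D3(BJ)/def2-SVP raises the barrier, counted from the reactant at its lowest located minimum, by 11.1 kcal/mol, both in electronic energy in the gas phase.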